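On seeing the two structures, the forecaster thought of a double hydrogen transfer through a cyclic arrangement of six atoms. Partner A is `O[CH2:4][OH:9]`, which bears H9, C4, H4 and O9, and partner B is `CC[N:3]=[O:2]`, which bears O2 and N3. Partner A carries H4 and O9 on the same carbon, C4, and H9 is bonded to O9; a second hydroxyl group also stands on C4. Partner B has N3 doubly bonded to O2, with an ethyl group on N3. As drawn, H4-N3 and H9-O2 form, while C4-H4 and O9-H9 break. C4-O9 rises to a double bond and N3-O2 drops to a single bond.

What would a reader of structures alone say about how these hydrogens travel? The forecaster pictured H9 passing from O9 to O2 as a proton and H4 passing from C4 to N3 as a hydride-like unit. It reasoned that the two hydrogens should move out of step. The forecaster expected the transfer of H9 to lead, with O2 a good proton acceptor and the hydroxyl group a ready proton donor. O9-H9 should therefore be clearly stretched at the transition state, with H9 largely shared with O2. The forecaster argued that protonation at O2 would make N3 strongly electrophilic, and that H4 would then slide across to N3. H4-N3 should still be forming at the transition state.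

And the cost? The forecaster reasoned that two bonds breaking at once and the bending forced by the cycle should make for a real barrier. It expected a net release of energy and a carbon-hydrogen bond activated by the second hydroxyl group to ease that cost. The forecaster concluded that the transition state would be central, midway between the two ends.

What has to be settled next is the shape of the path. The path runs in one stage, with a single imaginary frequency of 1104i cm-1 at the saddle point. With one saddle point to examine, the first thing to ask is how far the O9-H9 bond has stretched. The calculation starts from O9-H9 measuring 0.97 Å at the reactant end of the path and comes to O9-H9 measuring 1.06 Å at the transition state. The forecast of 1.20 Å for O9-H9 is 0.14 Å longer than the calculated value.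

Where does H4 stand relative to N3? The product end supplies the yardstick, H4-N3 measuring 1.02 Å at the product end of the path, and the optimised structure has H4-N3 measuring 1.31 Å at the transition state. The forecast of 1.40 Å for H4-N3 is 0.09 Å longer than the calculated value and counts as a hit.

What of the other two bonds in the ring? The saddle point has C4-H4 measuring 1.31 Å beside H9-O2 measuring 1.42 Å.

Lengths of four different bonds leave one question open: what common measure places them on a single scale? Bond orders are Wiberg bond orders in the IAO basis and charges are IAO charges, at B3LYP-D3(BJ)/def2-SVP. The bonds being made show a bond order of 0.44 for H4-N3 at the transition state and a bond order of 0.25 for H9-O2. The bonds being broken show a bond order of 0.48 for C4-H4 and a bond order of 0.62 for O9-H9. The two bonds between heavy atoms show a bond order of 1.17 for C4-O9 and a bond order of 1.40 for N3-O2. Set against their full change, H4-N3 stands at 48% of its change in bond order, and C4-H4 stands at 49% of its change in bond order. For the pair involving H9, H9-O2 stands at 26% of its change in bond order, and O9-H9 stands at 26% of its change in bond order. The forecast that the transfer of H9 would lead does not hold: the transfer of H4 is further along. On average the four forming and breaking bonds stand at 37% of their change in bond order. The blind forecast that the transition state would be central does not hold: this is an early transition state.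

Which way does charge travel between the two molecules? Partner A has given up 0.25 e of charge at the transition state, and partner B has taken up 0.25 e of charge at the transition state. And which pairing of frontier orbitals is the closer one? The gap from the HOMO of partner B to the LUMO of partner A at B3LYP-D3(BJ)/def2-SVP, 6.9 eV, is larger than the gap from the HOMO of partner A to the LUMO of partner B at B3LYP-D3(BJ)/def2-SVP, 5.6 eV.

That leaves the energy, and a convention has to come before any figure. Energies are given in electronic energy at ωB97M-V/def2-TZVP//B3LYP-D3(BJ)/def2-SVP in the gas phase, unless something else is named, and a barrier is counted from the separated molecules. Is the step worth taking at all? The two sides are separated by a reaction energy in electronic energy between the separate, relaxed molecules of the two sides at ωB97M-V/def2-TZVP//B3LYP-D3(BJ)/def2-SVP in the gas phase that comes to -27.9 kcal/mol.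

Which partner pays for reaching the saddle point? The electronic distortion energy of partner A at B3LYP-D3(BJ)/def2-SVP in the gas phase, 24.0 kcal/mol, is larger than that of partner B, 6.3 kcal/mol. The full account of that geometry runs as follows: the 24.0 kcal/mol of electronic energy to distort partner A, the 6.3 kcal/mol of electronic energy to distort partner B and the electronic interaction energy of -19.9 kcal/mol between them add up to the barrier of 10.4 kcal/mol in electronic energy above the separated molecules at B3LYP-D3(BJ)/def2-SVP in the gas phase.

Can one functional be trusted with the height? Three methods answer on the same geometries: keeping the structures of the saddle point and of the minima on both sides as B3LYP-D3(BJ)/def2-SVP gave them, the barrier in electronic energy above the separated molecules in the gas phase is 10.4 kcal/mol at B3LYP-D3(BJ)/def2-SVP, 22.1 kcal/mol at M06-2X/def2-TZVP and 22.8 kcal/mol at ωB97M-V/def2-TZVP. The blind forecast of 25.0 kcal/mol for the barrier in electronic energy above the separated molecules at ωB97M-V/def2-TZVP//B3LYP-D3(BJ)/def2-SVP in the gas phase lies 2.2 kcal/mol over the calculated value.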